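In `COC(=O)C[C:1]#[N+:4][N-:8][C:2](C)=[CH2:6]>>COC(=O)C[C:1]1=[N:4][N:8]=[C:2](C)[CH2:6]1`, one bond has to be made, C1-C6, and none is drawn as broken. C1-C6 forms between C1, the carbon that carries the ester side chain, and C6, the methylene end of the vinyl unit. In the same step the drawing has C2-C6 drop to a single bond, N8-C2 rise to a double bond and C1-N4 go from a triple to a double bond. The product as drawn holds a five-membered ring.

As drawn, from left to right, this step is a 1,5-electrocyclisation of an N-vinyl nitrile imine.

How high is the saddle point on the way to that ring? How much does the answer depend on the kind of energy, and how much on the level of theory? Unless the sentence names something else, read every energy as electronic energy at ωB97M-V/def2-TZVP on geometries from B3LYP-D3(BJ)/def2-SVP in the gas phase and every barrier as measured from the reactant at its lowest located minimum. The calculation places the saddle point at a 12.9 kcal/mol barrier in electronic energy above the reactant at its lowest located minimum at ωB97M-V/def2-TZVP//B3LYP-D3(BJ)/def2-SVP in the gas phase.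

Zero-point energy is the next term to enter, and with it the saddle point stands at an 11.9 kcal/mol barrier in electronic energy with zero-point energy above the reactant at its lowest located minimum at ωB97M-V/def2-TZVP//B3LYP-D3(BJ)/def2-SVP in the gas phase. Passing to enthalpy, the saddle point comes out at an 11.5 kcal/mol barrier in enthalpy above the reactant at its lowest located minimum at ωB97M-V/def2-TZVP//B3LYP-D3(BJ)/def2-SVP in the gas phase. Free energy with harmonic vibrations places it at a 12.6 kcal/mol barrier in free energy (harmonic, 1 atm) above the reactant at its lowest located minimum at ωB97M-V/def2-TZVP//B3LYP-D3(BJ)/def2-SVP in the gas phase. The treatment of low modes after Grimme gives each vibration an entropy between that of a harmonic oscillator and that of a free rotor, the closer to the rotor the softer the vibration, and leaves zero-point energy and enthalpy harmonic. With that treatment the free energy places the saddle point at a 12.3 kcal/mol barrier in free energy (low modes after Grimme, 1 atm) above the reactant at its lowest located minimum at ωB97M-V/def2-TZVP//B3LYP-D3(BJ)/def2-SVP in the gas phase. Moving the standard state gives a 12.6 kcal/mol barrier in free energy (harmonic, 1 M) above the reactant at its lowest located minimum at ωB97M-V/def2-TZVP//B3LYP-D3(BJ)/def2-SVP in the gas phase. With the low modes after Grimme, the same standard state gives a 12.3 kcal/mol barrier in free energy (low modes after Grimme, 1 M) above the reactant at its lowest located minimum at ωB97M-V/def2-TZVP//B3LYP-D3(BJ)/def2-SVP in the gas phase.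

What happens to the number when the geometries stay and the level of theory changes? Side by side, the barrier in electronic energy above the reactant at its lowest located minimum in the gas phase, always with the saddle point and the minima on both sides as optimised at B3LYP-D3(BJ)/def2-SVP, comes to 16.4 kcal/mol at B3LYP-D3(BJ)/def2-SVP, 15.3 kcal/mol at B3LYP/6-31G(d), 15.9 kcal/mol at PBE0-D3(BJ)/def2-SVP, 15.2 kcal/mol at ωB97X-D/def2-TZVP and 12.9 kcal/mol at ωB97M-V/def2-TZVP. Taken one at a time against the geometry's own level, going from B3LYP-D3(BJ)/def2-SVP to B3LYP/6-31G(d)//B3LYP-D3(BJ)/def2-SVP, in electronic energy in the gas phase, lowers the barrier, counted from the reactant at its lowest located minimum, by 1.1 kcal/mol. In the same way, going from B3LYP-D3(BJ)/def2-SVP to PBE0-D3(BJ)/def2-SVP//B3LYP-D3(BJ)/def2-SVP, in electronic energy in the gas phase, moves the barrier, counted from the reactant at its lowest located minimum, by 0.5 kcal/mol: the two values count as about the same. Likewise, going from B3LYP-D3(BJ)/def2-SVP to ωB97X-D/def2-TZVP//B3LYP-D3(BJ)/def2-SVP, in electronic energy in the gas phase, lowers the barrier, counted from the reactant at its lowest located minimum, by 1.2 kcal/mol.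

The step has a reaction energy of -42.5 kcal/mol in electronic energy between the minima at the two ends of the path at B3LYP-D3(BJ)/def2-SVP in the gas phase. It also has a reaction energy of -54.3 kcal/mol in electronic energy between the minima at the two ends of the path at ωB97M-V/def2-TZVP//B3LYP-D3(BJ)/def2-SVP in the gas phase.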